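`C[CH:4]=[N+:3]=[N-:1].C[Si](C)(C)CC[C:7]#[CH:5]`

Notes to self on this one. Five atoms make up the ring where the bonds change: N1, N3, C4, C5 and C7. The step as drawn: `C[CH:4]=[N+:3]=[N-:1].C[Si](C)(C)CC[C:7]#[CH:5]>>C[Si](C)(C)CC[C:7]1=[CH:5][C@H:4](C)[N:3]=[N:1]1`. As drawn, from left to right, this step is a 1,3-dipolar cycloaddition of a diazo compound to an alkyne. Partner A is `C[CH:4]=[N+:3]=[N-:1]`, which bears N1, N3 and C4, and partner B is `[CH:5]#[C:7]CC[Si](C)(C)C`, which bears C5 and C7.

Go through the drawing atom by atom. In partner A, C4 carries a methyl group and one hydrogen and is double-bonded to N3. N3 carries the formal plus charge, and N1, at the end of the chain, carries the formal minus charge. In partner B, C5 is the terminal alkyne carbon with its one hydrogen, and C7 carries the two-methylene chain that ends in the trimethylsilyl group.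

Two bonds have to form: C4-C5 and N1-C7. That closes a five-membered ring in which C4 is the one saturated carbon, a stereocentre bearing the methyl group. In the product, C4-N3 drops to a single bond and C5-C7 drops to a double bond. N3 and N1 are joined by a double bond on both sides of the drawing, and the formal charges are gone.

Open questions. How long are the new bonds at the top of the path, and how far have they come? Which partner hands charge to the other? What does bending each partner into shape cost? How high is the barrier, and where does the step end?

Lengths to start with. The optimised structure has C4-C5 at 2.25 Å and N1-C7 at 2.39 Å at the transition state. The finished ring has a C4-C5 distance of 1.49 Å at the product end of the path and an N1-C7 distance of 1.44 Å.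

Now progress. By bond order is meant the Wiberg bond order in the IAO basis, by charge the IAO charge, at B3LYP-D3(BJ)/def2-SVP. C4-C5 has made 29% of its change in bond order at the transition state, and N1-C7 has made 21% of its change in bond order. The bond order of C4-C5 at the transition state, 0.30, is larger than that of N1-C7, 0.22. The bonds already present in the two partners show a C4-N3 bond order of 1.32 at the transition state, a C5-C7 bond order of 2.58 and an N3-N1 bond order of 2.27.

Where between reactant and product does this structure lie? The two forming bonds have made 25% of their change in bond order on average, and this is an early transition state. Along the path the bonds change in one stage.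

Charge next, since the drawing leaves its direction open. Partner A has given up 0.10 e of charge at the transition state, and partner B has taken up 0.10 e of charge at the transition state. On the orbital side, the gap from the HOMO of partner A to the LUMO of partner B at B3LYP-D3(BJ)/def2-SVP, 6.6 eV, is larger than the gap from the HOMO of partner B to the LUMO of partner A at B3LYP-D3(BJ)/def2-SVP, 6.0 eV.

Now the energies. Unless the sentence names something else, read every energy as enthalpy at ωB97X-D/def2-SVP on geometries from B3LYP-D3(BJ)/def2-SVP in the gas phase and every barrier as measured from the complex of the two partners. What about the cost of bending? In the calculation, the electronic distortion energy of partner B at B3LYP-D3(BJ)/def2-SVP in the gas phase, 8.7 kcal/mol, is smaller than that of partner A, 15.7 kcal/mol. Against that stands an electronic interaction energy of -13.8 kcal/mol between the two distorted partners at the transition state at B3LYP-D3(BJ)/def2-SVP in the gas phase.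

How high is the climb? The calculation gives a 17.9 kcal/mol barrier above the complex of the two partners, in enthalpy at ωB97X-D/def2-SVP//B3LYP-D3(BJ)/def2-SVP in the gas phase. And where does the step end? The path closes with a -56.9 kcal/mol reaction energy between the minima at the two ends of the path, in enthalpy at ωB97X-D/def2-SVP//B3LYP-D3(BJ)/def2-SVP in the gas phase.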